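What happens at the atoms in this step, and what can I carry from its barrier to a further step of the same class?

Take the structures as drawn: `CN(C)C(=O)[C:4]1([Se@:2](C)=[O:6])CC[CH2:5]1>>CN(C)C(=O)[C:4]1=[CH:5]CC1.C[Se:2][OH:6]`.

As drawn, from left to right, this step is a selenoxide syn elimination.

The reactant has a four-membered carbon ring. C4, one of its atoms, bears the dimethylamide group, joined through its carbonyl carbon, and Se2, and it carries no hydrogen. Its ring neighbour C5 is a methylene carbon, and H5 is one of its two hydrogens. Se2 has three partners: C4, a methyl group and O6, to which it is drawn with a double bond.

One bond forms and two break. H5 passes from C5 to O6: the H5-C5 bond breaks and the H5-O6 bond forms. The C4-Se2 bond breaks too. C5-C4 rises to a double bond, and Se2-O6 drops to a single bond. At the saddle point, H5, C5, C4, Se2 and O6 make up a ring of five atoms.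

One product keeps a four-membered ring, now with a double bond between C4 and C5. In the other, Se2 is bonded to a methyl group and to O6, and O6 to H5.

The structures are the gas-phase ones throughout, and a solvent model is laid on them in single-point calculations; barriers are told in electronic energy, at B3LYP-D3(BJ)/def2-SVP; every barrier is taken from the reactant at its lowest located minimum.

From a conductor-like polarizable continuum model of acetonitrile to the SMD (solvation model based on density) continuum model of acetonitrile this step's barrier goes from 19.9 kcal/mol to 19.7 kcal/mol; the shift with the change of model is -0.2 kcal/mol.

In the class as counted, 148 steps, eight of ten shifts lie from -0.7 kcal/mol to -0.1 kcal/mol, around a median of -0.4 kcal/mol; this step, itself not counted, lies within that span.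

Should a further step of the class come up, the barrier in the conductor-like model of acetonitrile less 0.4 kcal/mol serves as the estimate of the one in the SMD model of acetonitrile; the margin that goes with the estimate is 0.3 kcal/mol (so far does the span reach from its median); the margin takes up the spread of the shift: how near a continuum model comes to a real solvent is another matter; more than half of the median shift is margin here (0.3 kcal/mol of 0.4 kcal/mol): the direction carries to a further step, the size much less so.

This step's barrier by the rule is 19.9 kcal/mol less 0.4 kcal/mol, which is 19.5 kcal/mol, and the calculation in the SMD model of acetonitrile has 19.7 kcal/mol, a distance of 0.2 kcal/mol, inside the margin; with nothing taken off the gap would be the same, 0.2 kcal/mol. On the same geometries the more reliable ωB97M-V/def2-TZVP puts this step's gas-phase barrier 9.1 kcal/mol higher than B3LYP-D3(BJ)/def2-SVP does.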